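Let us start with what the forecaster had on the board: the two structures, the bonds that change, the level, the medium and the question being asked. It had no number of the calculation, and neither do we yet. We write the two molecules up. Partner A is `C[c:7]1[n:4][cH:10][cH:1][n:8][n:5]1`, which bears C1, N4, N5, C7, N8 and C10, and partner B is `[CH2:9]=[CH:6]N(C)C`, which bears C6 and C9. In partner A the ring has six atoms, three of them nitrogens, and C7 carries a methyl group. C1 is bonded to N8 and C10, C7 is bonded to N4 and N5, and the two carbons stand opposite each other in the ring. In partner B a dimethylamino group stands on C6, and C9 is the methylene end. Two bonds form, C7-C9 and C1-C6. C9-C6 drops to a single bond, N5-N8 rises to a double bond, and N4-C10 rises to a double bond too. The product has three two-atom bridges between C1 and C7: N4 with C10, N5 with N8, and C9 with C6.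

From these structures the forecaster reasoned that the three ring nitrogens would pull electron density from C1 and C7, and that the dimethylamino lone pair would push density onto C9. It expected C9 to reach for C7 as the most electrophilic site of the ring. It expected C7-C9 to be well advanced at the transition state, while C1-C6 should lag far behind. The forecaster assumed that the donor-acceptor match would keep the barrier down. It reasoned that a clearly exothermic reaction should have an early transition state with long forming bonds.

Now we ask how high the climb is. Unless something else is named, an energy here is an electronic energy with zero-point energy at B3LYP-D3(BJ)/def2-TZVP on geometries from B3LYP-D3(BJ)/def2-SVP in the gas phase, and a barrier is counted from the separated molecules. We begin with a barrier in electronic energy above the separated molecules at B3LYP-D3(BJ)/def2-SVP in the gas phase that comes to 12.1 kcal/mol. Our working number from the calculation is a barrier in electronic energy with zero-point energy above the separated molecules at B3LYP-D3(BJ)/def2-TZVP//B3LYP-D3(BJ)/def2-SVP in the gas phase that comes to 17.8 kcal/mol. The blind forecast of 12.0 kcal/mol for the barrier in electronic energy with zero-point energy above the separated molecules at B3LYP-D3(BJ)/def2-TZVP//B3LYP-D3(BJ)/def2-SVP in the gas phase was 5.8 kcal/mol too low.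

What does the saddle point cost each molecule? Partner A needs 27.6 kcal/mol of electronic energy to distort partner A into its transition-state shape at B3LYP-D3(BJ)/def2-SVP in the gas phase. Partner B needs 11.2 kcal/mol of electronic energy to distort partner B into its transition-state shape at B3LYP-D3(BJ)/def2-SVP in the gas phase. Set against these stands an electronic interaction energy of -26.8 kcal/mol between the two distorted partners at the transition state at B3LYP-D3(BJ)/def2-SVP in the gas phase. On the frontier orbitals, the gap from the HOMO of partner B to the LUMO of partner A at B3LYP-D3(BJ)/def2-SVP, 3.1 eV, is smaller than the gap from the HOMO of partner A to the LUMO of partner B at B3LYP-D3(BJ)/def2-SVP, 7.5 eV.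

Let us turn to the geometry of the saddle point, which has a single imaginary frequency of 376i cm-1. The path runs in one stage. The optimised structure has a C7-C9 distance of 1.88 Å at the transition state. The forecast of 2.08 Å for C7-C9 was 0.20 Å too long. Across the ring, the same structure has a C1-C6 distance of 2.61 Å. The forecast of 2.80 Å for C1-C6 was 0.19 Å too long. For scale, the path ends with a C7-C9 distance of 1.55 Å at the product end of the path and a C1-C6 distance of 1.60 Å.

Bond orders come next on the board, and bond orders are Wiberg bond orders in the IAO basis and charges are IAO charges, at B3LYP-D3(BJ)/def2-SVP. The bond order of C1-C6 at the transition state, 0.16, is smaller than that of C7-C9, 0.57. Inside the ring, the saddle point shows N5-N8 with a bond order of 1.59 at the transition state and N4-C10 with a bond order of 1.62. On the charge passing between the molecules, partner A has taken up 0.35 e of charge at the transition state, and partner B has given up 0.35 e of charge at the transition state. Atom by atom, the methylene end moves from -0.43 e on C9 at the reactant end of the path to -0.33 e on C9 at the transition state. In the ring, we go from -0.05 e on C1 at the reactant end of the path to -0.16 e on C1 at the transition state.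

How far has each new bond come? C7-C9 has covered 60% of the way to its product bond order, and C1-C6 has covered 18% of the way to its product bond order. The two forming bonds have made 39% of their change in bond order on average. The calculation also assigns a synchronicity of 0.46 at the transition state. As for where the saddle point lies along the path, the blind forecast that the transition state would be early holds: the saddle point is early.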